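Question: for the fragmentation of `[CH2:1]=[C:7](N)C[CH2:3][CH:4](O)[CH2:5]C` into `C/C=C\O` and `CC1(N)CC1`, describe the step and state how high its barrier is at each level of theory applied to it.

Answer. At the saddle point the reacting atoms C1, H5, C5, C4, C3 and C7 form a ring of six atoms, and every change of bonding takes place within it. The labelled reaction is `C[CH2:5][CH:4](O)[CH2:3]C[C:7](N)=[CH2:1]>>C/[CH:5]=[CH:4]\O.N[C:7]1([CH3:1])C[CH2:3]1`. Read around the ring, H5 sits on C5, the carbon next to the hydroxyl-bearing C4. C4 is joined to the methylene carbon C3, and one further methylene group links C3 to C7, the carbon that carries the amino group and the double bond to C1. In this step H5-C5 breaks and C1-H5 forms, so C1 ends as a methyl group. C3-C4 breaks and C7-C3 forms, so a three-membered carbon ring closes in the amine product. C4-C5 rises to a double bond in the other product, and C7-C1 drops to a single bond.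

The saddle point and the minima on both sides of it were optimised at B3LYP-D3(BJ)/def2-SVP in the gas phase; each of the other levels is a single point on those structures. How high is the barrier at the level of the geometries? What do the other two levels give for it, and by how much does each differ from the first?

A word on convention is needed here: what follows is electronic energy at B3LYP-D3(BJ)/def2-SVP in the gas phase wherever nothing else is named, with each barrier counted from the minimum at the reactant end of the path. Taking the levels by name, the barrier in electronic energy above the minimum at the reactant end of the path in the gas phase, always with the saddle point and the minima on both sides as optimised at B3LYP-D3(BJ)/def2-SVP, comes to 88.6 kcal/mol at B3LYP-D3(BJ)/def2-SVP, 90.8 kcal/mol at B3LYP/def2-SVP and 96.6 kcal/mol at M06-2X/def2-TZVP.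

The reaction energy is treated separately. The level of the geometries yields a reaction energy in electronic energy between the minima at the two ends of the path at B3LYP-D3(BJ)/def2-SVP in the gas phase that comes to 22.8 kcal/mol. Next stands a reaction energy in electronic energy between the minima at the two ends of the path at B3LYP/def2-SVP//B3LYP-D3(BJ)/def2-SVP in the gas phase that comes to 20.6 kcal/mol. The third level returns a reaction energy in electronic energy between the minima at the two ends of the path at M06-2X/def2-TZVP//B3LYP-D3(BJ)/def2-SVP in the gas phase that comes to 20.8 kcal/mol.

Now the shifts of the barrier, in the same order of levels. In electronic energy in the gas phase, the change from B3LYP-D3(BJ)/def2-SVP to B3LYP/def2-SVP//B3LYP-D3(BJ)/def2-SVP raises the barrier, counted from the minimum at the reactant end of the path, by 2.3 kcal/mol. In electronic energy in the gas phase, the change from B3LYP-D3(BJ)/def2-SVP to M06-2X/def2-TZVP//B3LYP-D3(BJ)/def2-SVP raises the barrier, counted from the minimum at the reactant end of the path, by 8.1 kcal/mol.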